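`CC[C:4](CC)=[O+:2][O-:5].C[OH:3]`

Two ethyl groups sit on C4 of the carbonyl oxide `CCC(CC)=[O+][O-]`, and a methyl group sits on O3 of methanol `CO`. Drawn with labels, the step is `CC[C:4](CC)=[O+:2][O-:5].C[OH:3]>>CC[C:4](CC)([O:2][OH:5])[O:3]C`. The step drawn here, read from left to right, is an addition of the O-H bond of a single water or alcohol molecule across a carbonyl oxide, computed in the gas phase. In the carbonyl oxide, C4 is double-bonded to O2, which carries a formal positive charge, and O2 bears the terminal O5, which carries a formal negative charge. In methanol, O3 carries H3. The product `CC[C:4](CC)([O:3]C)[O:2][OH:5]` is one neutral molecule holding every atom of the two reactants. Its C4 bears a methoxy group through O3 and a hydroperoxy group through O2, and that hydroperoxy group ends in O5 and H3. Two bonds form, C4-O3 and O5-H3, and O3-H3 breaks. H3 passes from O3 to O5. C4-O2 drops to a single bond. The formal charges on O2 and O5 are gone on the product side.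

The geometries come from B3LYP-D3(BJ)/def2-SVP and stay the same at both levels; the comparison is of electronic energies in the gas phase; by reaction energy is meant the difference between the separate, relaxed molecules of the two sides. The reaction energy of this step is -43.7 kcal/mol at B3LYP-D3(BJ)/def2-SVP, -35.7 kcal/mol at B3LYP-D3(BJ)/def2-TZVP, a shift of +8.0 kcal/mol. For this class (95 counted steps), the shift has its median at +8.8 kcal/mol; +6.6 kcal/mol to +10.3 kcal/mol holds eight of ten; this step, one of those counted, lies inside that span. With a further step of this class in hand, the class's rule gives its reaction energy at B3LYP-D3(BJ)/def2-TZVP as the one at B3LYP-D3(BJ)/def2-SVP plus 8.8 kcal/mol, allowing 2.2 kcal/mol (how far the span above reaches from its median); the margin is on the shift between the two levels alone, not on how accurate either level is. Applied to this step, the rule turns -43.7 kcal/mol into -34.9 kcal/mol (plus 8.8 kcal/mol), where B3LYP-D3(BJ)/def2-TZVP gives -35.7 kcal/mol, 0.8 kcal/mol away, inside the margin.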